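Here is the step the forecaster saw, and I want you to look at it the same way: `[H]/N=[C:5](\[N:9]=[C:2](\C)[C:1]#[N:7])[CH2:3]O>>C[C:2]1([N:9]=[C:5]=N)[N:7]=[C:1]1[CH2:3]O`. The forecaster thought at once that this had to be a costly step.

What can you read off the drawing? In the reactant, C3 carries the hydroxyl group and is bonded to C5. C5 is bonded to N9, and N9 is double-bonded to C2. C2 carries a methyl group and C1, the carbon of the cyano group, with N7 at the end of that group. In the product, C3 sits on C1, and C2, N7 and C1 make up a three-membered ring. So C3-C5 breaks, C3-C1 forms and C2-N7 closes the ring. Along the way C5-N9 rises to a double bond and C2-N9 drops to a single bond.

What made the step look costly? The forecaster reasoned that a carbon-carbon sigma bond had to go while an alkyl group migrated onto the cyano carbon. The forecaster judged that the three-membered ring would repay none of that cost. The forecaster guessed a figure for the barrier from that reasoning.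

And how would the transition state look? The forecaster reasoned that the step should be endothermic, so the transition state should resemble the product. It expected C2-N7 to be well on its way to forming. It expected C3-C5 to be stretched and C3 to be partly bonded to C1. The forecaster concluded that the transition state would be late.

Now you can turn to the calculation. The level is M06-2X/def2-TZVP//B3LYP-D3(BJ)/def2-SVP in the gas phase and the energies are given in electronic energy, unless something else is named; a barrier is counted from the minimum at the reactant end of the path.

What do the two ends of the path tell you? The calculation gives a reaction energy in electronic energy between the minima at the two ends of the path at M06-2X/def2-TZVP//B3LYP-D3(BJ)/def2-SVP in the gas phase that comes to 27.8 kcal/mol. And the climb to the transition state? You are looking at a barrier of 92.5 kcal/mol in electronic energy above the minimum at the reactant end of the path at M06-2X/def2-TZVP//B3LYP-D3(BJ)/def2-SVP in the gas phase. The blind forecast of 58.0 kcal/mol for the barrier in electronic energy above the minimum at the reactant end of the path at M06-2X/def2-TZVP//B3LYP-D3(BJ)/def2-SVP in the gas phase was 34.5 kcal/mol too low.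

Take the bonds one at a time, starting with the one that breaks. The optimised structures show C3-C5 measuring 1.52 Å at the reactant end of the path and C3-C5 measuring 2.36 Å at the transition state. The forecast of 2.20 Å for C3-C5 was 0.16 Å too short.

Next comes the ring closure, where the geometries give C2-N7 measuring 1.53 Å at the product end of the path and C2-N7 measuring 2.42 Å at the transition state. The forecast of 1.85 Å for C2-N7 was 0.57 Å too short. The remaining new bond shows C3-C1 measuring 1.49 Å at the product end of the path and C3-C1 measuring 1.91 Å at the transition state.

Lengths leave you with one question: how far has each bond come? Bond orders are Wiberg bond orders in the IAO basis and charges are IAO charges, at B3LYP-D3(BJ)/def2-SVP. For the three bonds that form or break, the saddle point has a bond order of 0.52 for C3-C1 at the transition state, a bond order of 0.12 for C2-N7 and a bond order of 0.25 for C3-C5. The bonds that change only in order show a bond order of 1.39 for C5-N9, a bond order of 1.57 for C2-N9 and a bond order of 2.35 for C1-N7.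

Where does the charge go? Look at the nitrogen of the cyano group, which has -0.20 e on N7 at the reactant end of the path and -0.32 e on N7 at the transition state.

Now put the bonds on one scale. C3-C5 has covered 74% of the way to its product bond order. Of the two new bonds, C3-C1 has covered 53% of the way to its product bond order, while C2-N7 has covered 12% of the way to its product bond order. Along the path C2-N7 lags behind C3-C1, and the path runs in one stage, with a synchronicity of 0.63 at the transition state. The three forming and breaking bonds have made 46% of their change in bond order on average at the transition state. The blind forecast that the transition state would be late does not hold: the transition state is central.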